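What do you see on the carbons of `C[C@@H:2]1[O:6][O:8][O:5][C@@H:3]1C`? C2 and C3 each bear one methyl group and one hydrogen, and they are bonded to each other. C2 also carries O6 and C3 carries O5, with O8 between these two oxygens, completing a five-membered ring. The step as drawn is `C[C@@H:2]1[O:6][O:8][O:5][C@@H:3]1C>>C[CH:2]=[O:6].C/[CH:3]=[O+:5]/[O-:8]`. As drawn, from left to right, this step is a cycloreversion of a primary ozonide to a carbonyl oxide and a carbonyl compound. Which bonds break? C3-C2 breaks and O8-O6 breaks, so the ring opens into two fragments. What is new in them? O6-C2 rises to a double bond, giving the carbonyl group of `CC=O`. C3-O5 rises to a double bond as well, and in `C/[CH:3]=[O+:5]/[O-:8]` O5 bears a formal positive charge and the terminal oxygen O8 a formal negative charge. Gas phase, electronic energies, barriers from the reactant at its lowest located minimum; the geometries come from B3LYP-D3(BJ)/def2-SVP. The barrier of this step: 15.4 kcal/mol at B3LYP-D3(BJ)/def2-SVP; 15.9 kcal/mol at B3LYP-D3(BJ)/def2-TZVP; the move, +0.5 kcal/mol. Among the 31 steps of its class computed alike the median move is +0.5 kcal/mol; between -0.2 kcal/mol and +1.3 kcal/mol lie eight of ten: this step lies inside that span. In the median the class hardly moves, by +0.5 kcal/mol: what matters is the allowance; what carries over to a next step computed alike is the barrier at B3LYP-D3(BJ)/def2-SVP plus the class's median, with an allowance of 0.8 kcal/mol, as an estimate of the barrier at B3LYP-D3(BJ)/def2-TZVP: eight of ten or more of the counted steps lay inside. This step's own barriers, 15.4 kcal/mol at B3LYP-D3(BJ)/def2-SVP and 15.9 kcal/mol at B3LYP-D3(BJ)/def2-TZVP, differ by 0.5 kcal/mol; once the median is added the distance is 0.0 kcal/mol (the sum: 15.9 kcal/mol): within the allowance. This step is one of the 31 steps counted.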